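Look first at what hangs on the reacting atoms in `O=Cc1ccc([C:2]#[N+:7][S-:9])cc1.CO[CH:5]=[CH2:1]>>CO[C@H:5]1[C:2](c2ccc(C=O)cc2)=[N:7][S:9][CH2:1]1`. C2 carries a benzene ring with an aldehyde para to it, and N7 stands between C2 and S9. On the other partner, C5 carries a methoxy group and C1 is a bare methylene end. C2-C5 forms and S9-C1 forms, so a five-membered ring closes. C5-C1 drops to a single bond and C2-N7 drops to a double bond.

As drawn, from left to right, this step is a 1,3-dipolar cycloaddition of a nitrile sulfide to an alkene.

The forecaster reasoned that the aldehyde would make C2 more electrophilic. It reasoned that the methoxy group would make the alkene the partner that gives up electrons. The forecaster thought the joining of C2 to C5 would be the less favoured orientation of the two and that its barrier should sit somewhat above the easiest route. It reasoned that the dipole should be very reactive and should pay a small distortion cost. The forecaster expected a strongly negative reaction energy because a high-energy dipole would be consumed. It expected the weak sulfur-nitrogen bond of the ring to temper the gain.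

Before any figure, the ground rules: the level is ωB97M-V/def2-TZVP//B3LYP-D3(BJ)/def2-SVP in the gas phase and the energies are given in electronic energy, unless something else is named; a barrier is counted from the separated molecules. The calculation finds a barrier in electronic energy above the separated molecules at ωB97M-V/def2-TZVP//B3LYP-D3(BJ)/def2-SVP in the gas phase that comes to 12.5 kcal/mol. On the climb itself, the blind forecast of 14.0 kcal/mol for the barrier in electronic energy above the separated molecules at ωB97M-V/def2-TZVP//B3LYP-D3(BJ)/def2-SVP in the gas phase was 1.5 kcal/mol too high, which counts as a hit.

The complex of the two partners is the other starting point, and the count from it brings a barrier in electronic energy above the complex of the two partners at ωB97M-V/def2-TZVP//B3LYP-D3(BJ)/def2-SVP in the gas phase that comes to 18.9 kcal/mol. Counted from the complex of the two partners the barrier in electronic energy at B3LYP-D3(BJ)/def2-SVP in the gas phase is 8.6 kcal/mol higher than counted from the separated molecules. One caution: in a basis of this size each partner borrows the other's basis functions once the two are close, which lowers the complex and the transition state by a few kcal/mol against the separated molecules (basis-set superposition).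

Now for the method, with the structures left alone. Keeping the structures of the saddle point and of the minima on both sides as B3LYP-D3(BJ)/def2-SVP gave them, the barrier in electronic energy above the separated molecules in the gas phase is 7.6 kcal/mol at B3LYP-D3(BJ)/def2-SVP, 7.5 kcal/mol at B3LYP-D3(BJ)/6-31G(d), 10.8 kcal/mol at B3LYP-D3(BJ)/def2-TZVP, 9.4 kcal/mol at PBE0-D3(BJ)/def2-TZVP and 12.5 kcal/mol at ωB97M-V/def2-TZVP. Two basis-set swaps come next. Going from B3LYP-D3(BJ)/def2-SVP to B3LYP-D3(BJ)/6-31G(d)//B3LYP-D3(BJ)/def2-SVP, in electronic energy in the gas phase, moves the barrier, counted from the separated molecules, by 0.1 kcal/mol, which counts as about the same. In the second swap, going from B3LYP-D3(BJ)/def2-SVP to B3LYP-D3(BJ)/def2-TZVP//B3LYP-D3(BJ)/def2-SVP, in electronic energy in the gas phase, raises the barrier, counted from the separated molecules, by 3.2 kcal/mol. The third change replaces functional and basis set in one move, and going from B3LYP-D3(BJ)/def2-SVP to PBE0-D3(BJ)/def2-TZVP//B3LYP-D3(BJ)/def2-SVP, in electronic energy in the gas phase, raises the barrier, counted from the separated molecules, by 1.8 kcal/mol.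

Two solvents enter at the end, each through two continuum models. In the first solvent, going from the gas phase to a conductor-like polarizable continuum model of acetonitrile at B3LYP-D3(BJ)/def2-SVP, in electronic energy, raises the barrier, counted from the separated molecules, by 3.1 kcal/mol, and going from the gas phase to the SMD (solvation model based on density) continuum model of acetonitrile at B3LYP-D3(BJ)/def2-SVP, in electronic energy, raises the barrier, counted from the separated molecules, by 3.5 kcal/mol. With the second, going from the gas phase to a conductor-like polarizable continuum model of toluene at B3LYP-D3(BJ)/def2-SVP, in electronic energy, raises the barrier, counted from the separated molecules, by 1.6 kcal/mol, and going from the gas phase to the SMD (solvation model based on density) continuum model of toluene at B3LYP-D3(BJ)/def2-SVP, in electronic energy, raises the barrier, counted from the separated molecules, by 2.4 kcal/mol.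

That leaves where the step leads. The path ends at a reaction energy of -42.4 kcal/mol in electronic energy between the minima at the two ends of the path at ωB97M-V/def2-TZVP//B3LYP-D3(BJ)/def2-SVP in the gas phase. The geometry's own level returns a reaction energy of -32.0 kcal/mol in electronic energy between the minima at the two ends of the path at B3LYP-D3(BJ)/def2-SVP in the gas phase. The separate molecules show a reaction energy of -48.8 kcal/mol in electronic energy between the separate, relaxed molecules of the two sides at ωB97M-V/def2-TZVP//B3LYP-D3(BJ)/def2-SVP in the gas phase. The blind forecast of -48.0 kcal/mol for the reaction energy in electronic energy between the separate, relaxed molecules of the two sides at ωB97M-V/def2-TZVP//B3LYP-D3(BJ)/def2-SVP in the gas phase was 0.8 kcal/mol too high, which counts as a hit.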